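The methoxy member: `CO[C:5]([CH:6]=[CH2:7])=[CH2:9].C1CC[C:8](=[S:4])C1>>CO[C:5]1=[CH:6][CH2:7][C:8]2(CCCC2)[S:4][CH2:9]1`. The formyl member: `O=C[C:5]([CH:6]=[CH2:7])=[CH2:9].C1CC[C:8](=[S:4])C1>>O=C[C:5]1=[CH:6][CH2:7][C:8]2(CCCC2)[S:4][CH2:9]1`.

As drawn, from left to right, either reaction is a hetero-Diels-Alder reaction of a diene with a thiocarbonyl compound.

Notes to self, starting with what stays the same. The partner in both reactions is cyclopentanethione: a five-membered carbon ring in which C8 carries a double bond to S4. The other molecule has the same four-carbon diene chain in both, with double bonds C5-C9 and C7-C6 joined through the single bond C6-C5. Two bonds form in each reaction: C7-C8 joins one end of the chain to the ring carbon, and C9-S4 joins the other end to sulfur. None breaks as drawn. C8-S4 drops to a single bond, C5-C9 drops to a single bond, C7-C6 drops to a single bond, and C6-C5 rises to a double bond.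

The one change is the group on C5: a methoxy group in the methoxy member, a formyl group in the formyl member. C5 is an inner carbon of the diene and forms no new bond of its own, but it is directly bonded to C9, which does. Each product has a six-membered ring of one sulfur atom and five carbons, and a cyclopentane ring shares one carbon with it as a spiro centre. That spiro centre is C8, and the varied group stays on C5, at the ring double bond.

Either member's barrier starts from the separated molecules; gaps of 1.0 kcal/mol or less are left uncalled; both kinds of energy are computed on one set of geometries, optimised at B3LYP-D3(BJ)/def2-SVP, with the harmonic frequencies from there; the level B3LYP-D3(BJ)/def2-SVP and the gas phase apply to every barrier here; to get the zero-point-corrected energy, the harmonic vibrations' zero-point energy is added to the electronic energy.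

In electronic energy, the methoxy member has a barrier of 11.5 kcal/mol and the formyl member one of 6.0 kcal/mol; the gap is 5.5 kcal/mol, and the lower barrier is the formyl member's.

The methoxy member's barrier stands at 13.1 kcal/mol and the formyl member's at 7.5 kcal/mol in the zero-point-corrected energy; the formyl member's is the lower by 5.6 kcal/mol.

From electronic energy to the zero-point-corrected energy the methoxy member's barrier moves by +1.6 kcal/mol and the formyl member's by +1.5 kcal/mol; the gap, the formyl member's barrier less the methoxy member's, goes from -5.5 kcal/mol to -5.6 kcal/mol: a move of 0.1 kcal/mol.

Across 80 counted pairs of 107 reactions in this class, the median size of a barrier's move is 1.3 kcal/mol, that of a gap's move 0.1 kcal/mol; 0.3 kcal/mol or less is the move of eight gaps in ten; of the 57 pairs with a called gap in electronic energy the order is the same in the zero-point-corrected energy for 57, the other way round for none and too close to call for none; this pair is one of those counted.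

If a further pair of this class is in question, the gap in electronic energy stands for the gap in the zero-point-corrected energy, give or take 0.3 kcal/mol in eight cases of ten; the barriers themselves move at least twice as far: 1.3 kcal/mol in the median against 0.1 kcal/mol; the 0.3 kcal/mol comes from the spread of the gaps' moves and says nothing of the error of the harmonic treatment.

For this pair the gap's move is 0.1 kcal/mol: within the 0.3 kcal/mol that covers eight cases of ten; the order of the two holds, with the formyl member the lower in electronic energy as in the zero-point-corrected energy.

How often such an estimate holds was counted on some computed cases of the class; for further cases it may hold less often.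

With the geometries unchanged, a better level, ωB97M-V/def2-TZVP, gives electronic barriers of 18.5 kcal/mol for the methoxy member and 12.7 kcal/mol for the formyl member.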